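The question asks how high the barrier of this step is, and how that number depends on the kind of energy, the level of theory and the medium.

The step as drawn is `C=CC[N+:8](=[CH2:6])[O-:2].C[Si](C)(C)[C:3]#[CH:9]>>C=CC[N:8]1[CH2:6][CH:9]=[C:3]([Si](C)(C)C)[O:2]1`. In the first reactant, N8 carries the allyl group and O2, and C6 is a bare methylene end. In the second, C3 carries the trimethylsilyl group and C9 carries one hydrogen. The step drawn here, read from left to right, is a 1,3-dipolar cycloaddition of a nitrone to an alkyne. Two bonds form, C6-C9 and O2-C3. C6-N8 drops to a single bond, and C9-C3 drops to a double bond. The product is a five-membered ring of N8, C6, C9, C3 and O2, with the trimethylsilyl group on C3 next to O2.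

From these structures the forecaster reasoned that the methylene end made the nitrone a small and fairly reactive partner. The alkyne was expected to be almost neutral electronically, with orbital matching that would be modest. The forecaster argued that the stiff triple bond must bend at both carbons. The silyl group should add some cost as O2 approaches C3. For the reaction energy, the forecaster reasoned that two new single bonds would replace the alkyne pi bond and the carbon-nitrogen pi bond. It judged the alkyne pi bond weak relative to the bonds gained, and it thought the nitrogen-oxygen single bond of the ring would be weak.

Before any numbers, one convention: unless the sentence names something else, read every energy as electronic energy at ωB97M-V/def2-TZVP on geometries from B3LYP-D3(BJ)/def2-SVP in the gas phase and every barrier as measured from the separated molecules. The calculation finds a barrier of 11.0 kcal/mol at ωB97M-V/def2-TZVP//B3LYP-D3(BJ)/def2-SVP in the gas phase, in electronic energy, above the separated molecules. The blind forecast of 18.0 kcal/mol for the barrier in electronic energy above the separated molecules at ωB97M-V/def2-TZVP//B3LYP-D3(BJ)/def2-SVP in the gas phase was 7.0 kcal/mol too high.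

The saddle point now stays fixed while the kind of energy changes. First on the ladder comes a barrier of 12.2 kcal/mol at ωB97M-V/def2-TZVP//B3LYP-D3(BJ)/def2-SVP in the gas phase, in electronic energy with zero-point energy, above the separated molecules. The next rung is a barrier of 11.7 kcal/mol at ωB97M-V/def2-TZVP//B3LYP-D3(BJ)/def2-SVP in the gas phase, in enthalpy, above the separated molecules. The free energy of activation is the free energy of the saddle point minus that of the separated molecules, at a chosen temperature and standard state. For this quantity the step has a barrier of 24.6 kcal/mol at ωB97M-V/def2-TZVP//B3LYP-D3(BJ)/def2-SVP in the gas phase, in free energy (harmonic, 1 atm), above the separated molecules. The treatment of low modes brings a barrier of 25.4 kcal/mol at ωB97M-V/def2-TZVP//B3LYP-D3(BJ)/def2-SVP in the gas phase, in free energy (low modes after Grimme, 1 atm), above the separated molecules. The choice of standard state leaves a barrier of 23.5 kcal/mol at ωB97M-V/def2-TZVP//B3LYP-D3(BJ)/def2-SVP in the gas phase, in free energy (low modes after Grimme, 1 M), above the separated molecules.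

Turning to the level of theory, the barrier in electronic energy above the separated molecules in the gas phase, always with the saddle point and the minima on both sides as optimised at B3LYP-D3(BJ)/def2-SVP, comes to 4.2 kcal/mol at B3LYP-D3(BJ)/def2-SVP, 12.5 kcal/mol at B3LYP/6-31G(d), 7.3 kcal/mol at M06-2X/6-31G(d), 12.4 kcal/mol at ωB97X-D/def2-TZVP and 11.0 kcal/mol at ωB97M-V/def2-TZVP. Set against the level of the geometries, going from B3LYP-D3(BJ)/def2-SVP to ωB97X-D/def2-TZVP//B3LYP-D3(BJ)/def2-SVP, in electronic energy in the gas phase, raises the barrier, counted from the separated molecules, by 8.2 kcal/mol.

Continuum solvents come in at the end of the comparison. At B3LYP-D3(BJ)/def2-SVP, in electronic energy, the SMD (solvation model based on density) continuum model of acetonitrile in place of the gas phase raises the barrier, counted from the separated molecules, by 2.4 kcal/mol, while at B3LYP-D3(BJ)/def2-SVP, in electronic energy, the SMD (solvation model based on density) continuum model of toluene in place of the gas phase raises the barrier, counted from the separated molecules, by 1.3 kcal/mol.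

The path then reaches the product. The step delivers a -38.6 kcal/mol reaction energy at ωB97M-V/def2-TZVP//B3LYP-D3(BJ)/def2-SVP in the gas phase, in electronic energy, between the minima at the two ends of the path. The blind forecast of -35.0 kcal/mol for the reaction energy in electronic energy between the separate, relaxed molecules of the two sides at ωB97M-V/def2-TZVP//B3LYP-D3(BJ)/def2-SVP in the gas phase was 9.9 kcal/mol too high.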